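`C/[N+:4]([O-:3])=[CH:6]/C1CC1.FC(F)(F)[C:8]#[CH:9]>>C[N:4]1[O:3][C:8](C(F)(F)F)=[CH:9][C@H:6]1C1CC1`

`C/[N+:4]([O-:3])=[CH:6]/C#N.FC(F)(F)[C:8]#[CH:9]>>C[N:4]1[O:3][C:8](C(F)(F)F)=[CH:9][C@@H:6]1C#N`

Read from left to right, both reactions drawn here are of one class: each is a 1,3-dipolar cycloaddition of a nitrone to an alkyne.

One group separates the two structures: the cyclopropyl member has a cyclopropyl ring on C6 of the nitrone, and the cyano member has a cyano group on that carbon. Everything else in the drawings is shared. Each nitrone is a short chain: O3 is bonded to N4, N4 carries a methyl group, and N4 is double-bonded to C6, with a positive charge on N4 and a negative one on O3. C6 also bears one hydrogen. The partner in both reactions is a terminal alkyne: C9 carries a hydrogen and C8 carries a trifluoromethyl group. Two bonds form, C6-C9 and O3-C8, and the drawing shows none breaking. C6-N4 drops to a single bond. The triple bond C9-C8 drops to a double bond. The changed group is attached directly to C6, an atom that takes on a new bond, C6-C9. Each product is a five-membered ring running N4, O3, C8, C9, C6, with the methyl group on N4, the trifluoromethyl group on C8, and a double bond between C8 and C9. In the cyclopropyl member's product C6 bears the cyclopropyl ring, and in the cyano member's product C6 bears the cyano group.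

At 1.0 kcal/mol or less a gap counts as too close to call; for either member a barrier is the height above the separated molecules; all barriers here are electronic energies in the gas phase; the energies at both levels rest on the geometries optimised at B3LYP-D3(BJ)/def2-SVP. At B3LYP-D3(BJ)/def2-SVP one finds a barrier of 4.2 kcal/mol for the cyclopropyl member and of 8.1 kcal/mol for the cyano member, a gap of 3.9 kcal/mol with the cyclopropyl member as the lower. At B3LYP-D3(BJ)/def2-TZVP, the cyclopropyl member has a barrier of 9.5 kcal/mol and the cyano member one of 12.7 kcal/mol, a gap of 3.2 kcal/mol with the cyclopropyl member as the lower. The change from B3LYP-D3(BJ)/def2-SVP to B3LYP-D3(BJ)/def2-TZVP moves the cyclopropyl member's barrier by +5.3 kcal/mol and the cyano member's by +4.6 kcal/mol; the cyano member's barrier less the cyclopropyl member's makes a gap of +3.9 kcal/mol before the change and of +3.2 kcal/mol after, a move of 0.7 kcal/mol. With 266 pairs of 274 reactions of this class counted, the sizes of the moves have these medians: 4.9 kcal/mol for a barrier, 0.4 kcal/mol for a gap; for eight of ten gaps the move is 0.8 kcal/mol or less; of the 183 pairs whose gap is called at B3LYP-D3(BJ)/def2-SVP, the order is kept at B3LYP-D3(BJ)/def2-TZVP by 165, turned round by none and too close to call for 18; this pair is among those counted. Turning to a further pair of the class, the gap at B3LYP-D3(BJ)/def2-SVP stands for the gap at B3LYP-D3(BJ)/def2-TZVP, give or take 0.8 kcal/mol in eight cases of ten; against a gap's 0.4 kcal/mol, a barrier's own median move is 4.9 kcal/mol: twice as much or more; these numbers are on the change of level alone, not on how true either level is. Here the gap moves by 0.7 kcal/mol and so lies within the 0.8 kcal/mol that eight of ten keep; the cyclopropyl member has the lower barrier at B3LYP-D3(BJ)/def2-SVP and at B3LYP-D3(BJ)/def2-TZVP alike: the order holds.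

How often such an estimate holds was counted on some computed cases of the class; for further cases it may hold less often.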